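`C[C:8](C#N)=[N+:1]=[N-:6].N#C[C:5]#[C:2]C#N`

Which bonds have to be made and which broken among C8, N1, N6, C5 and C2 in `C[C:8](C#N)=[N+:1]=[N-:6].N#C[C:5]#[C:2]C#N>>C[C@:8]1(C#N)[N:1]=[N:6][C:2](C#N)=[C:5]1C#N`?

As drawn, from left to right, this step is a 1,3-dipolar cycloaddition of a diazo compound to an alkyne.

Two bonds form: C8-C5 joins the diazo carbon to one alkyne carbon, and N6-C2 joins the terminal nitrogen to the other. No bond between these atoms breaks. C8-N1, a double bond on the left, drops to a single bond. C5-C2, a triple bond on the left, is a double bond on the right.

What are the two molecules on the left? The diazo compound `C[C:8](C#N)=[N+:1]=[N-:6]` has a chain of three reacting atoms, C8, N1 and N6, with a formal positive charge on N1 and a formal negative charge on N6. Its carbon C8 carries a methyl group and a cyano group. The alkyne `N#C[C:5]#[C:2]C#N` has a cyano group on each of C5 and C2, and the two ends are alike as drawn.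

What stands on the right? There is one molecule, `C[C@:8]1(C#N)[N:1]=[N:6][C:2](C#N)=[C:5]1C#N`, built on a ring of five atoms: C8, N1, N6, C2 and C5. Both formal charges are gone. C8 is the one ring atom with four single bonds, and it is drawn with a defined configuration.

A single level serves throughout, B3LYP-D3(BJ)/def2-SVP in the gas phase, for geometries and harmonic frequencies too; in this class two molecules become one; each reaction energy is the difference between the separate, relaxed molecules of the two sides: what the product side has, less what the reactant side has.

For this step the calculation gives a reaction energy of -39.8 kcal/mol in electronic energy and of -36.5 kcal/mol with zero-point energy: its correction is +3.3 kcal/mol.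

Every vibration keeps some energy even at absolute zero, its zero-point energy; where two molecules join, part of their translation and rotation turns into new vibrations, which add to the product side's zero-point energy.

Over 22,029 computed steps of every class in which two molecules become one (up to 28 non-hydrogen atoms), the middle one of the corrections is +4.5 kcal/mol; four in five stay between +3.4 kcal/mol and +5.6 kcal/mol; where no class is known, add 4.5 kcal/mol to the electronic reaction energy and keep a margin of 1.1 kcal/mol. That margin comes from the classes counted, most of them cycloadditions, and holds less often outside them.

Among 479 counted steps of this class the median correction is +4.5 kcal/mol; +3.7 kcal/mol to +5.4 kcal/mol holds four in five; this step's own correction lies under that range.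

For a further step of the class: add 4.5 kcal/mol to its electronic reaction energy to obtain the one with zero-point energy; margin 0.9 kcal/mol, that range's farthest reach from its median; it is the correction's spread that the margin measures: how accurate the reaction energy is at this level is another matter.

On this step, by the count of molecules alone, -39.8 kcal/mol plus 4.5 kcal/mol gives -35.3 kcal/mol, 1.2 kcal/mol from the computed -36.5 kcal/mol: outside the count's margin of 1.1 kcal/mol.

The class's rule, worked likewise: -39.8 kcal/mol plus 4.5 kcal/mol gives -35.3 kcal/mol, 1.2 kcal/mol from the computed -36.5 kcal/mol, outside the class's margin of 0.9 kcal/mol; the two estimates are equally close. With the geometries unchanged, a better level, ωB97M-V/def2-TZVP, gives this step an electronic reaction energy of -48.7 kcal/mol.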